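Here are the bonds you have to make and break, drawn with their atom labels: `CC(=O)[N-:6]/[N+:3](C)=[N:9]/C.C[C:5](C)=[CH2:1]>>CC(=O)[N:6]1[N:3](C)[N:9](C)[C:5](C)(C)[CH2:1]1`. As drawn, from left to right, this step is a 1,3-dipolar cycloaddition of an azimine to an alkene. What has to be made? Two new bonds, N9-C5 and N6-C1, and no bond breaks. What becomes of N9-N3 and C5-C1? Each drops to a single bond. Now take the two molecules in turn. The azimine is a chain of three nitrogens, N6, N3 and N9. N6 carries the formal negative charge and an acetyl group, N3 carries the formal positive charge and a methyl group, and N9 carries a methyl group. And the alkene? C5 carries two methyl groups, and C1 is a methylene end with two hydrogens. What do you find in the product? A ring of five atoms runs N6, N3, N9, C5, C1, and none of these atoms carries a formal charge. The structures are the gas-phase ones throughout, and a solvent model is laid on them in single-point calculations; every barrier here is an electronic energy at B3LYP-D3(BJ)/def2-SVP; barriers are heights above the separated molecules. In the gas phase this step's barrier is 8.1 kcal/mol; in a conductor-like polarizable continuum model of toluene it is 9.4 kcal/mol: the change of medium shifts the barrier by +1.3 kcal/mol. In the class as counted, 203 steps, the median shift of the barrier is +2.3 kcal/mol; eight of ten lie between +1.0 kcal/mol and +3.5 kcal/mol; this step is one of the counted; it lies within that span. With a further step of the class in view, the estimate of the barrier in the conductor-like model of toluene is the value in the gas phase plus 2.3 kcal/mol; the margin on that is 1.3 kcal/mol, the span's greatest distance from the median; the margin is as wide as the shift scatters in the class and says nothing of a model's accuracy; with 1.3 kcal/mol of margin on 2.3 kcal/mol, eight cases of ten share the sign of the shift, while its size runs from +1.0 kcal/mol to +3.5 kcal/mol. On the present step 8.1 kcal/mol plus 2.3 kcal/mol comes out at 10.4 kcal/mol, while the conductor-like model of toluene gives 9.4 kcal/mol; the gap, 1.0 kcal/mol, lies inside the margin; without the 2.3 kcal/mol of the rule the gap is 1.3 kcal/mol.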